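`C[N+:3](C)([O-:4])[CH2:8][CH2:5]C(F)(F)C(F)(F)F`

Which bonds between H5, O4, C5, C8 and N3 have to be made and broken? Read them off the reaction: `C[N+:3](C)([O-:4])[CH2:8][CH2:5]C(F)(F)C(F)(F)F>>C[N:3](C)[OH:4].FC(F)(F)C(F)(F)[CH:5]=[CH2:8]`. The step drawn here, read from left to right, is a Cope elimination. What has to be made? One bond, H5-O4. What has to be broken? Two bonds, H5-C5 and C8-N3. H5 passes from C5 to O4.

What do you start from? The reactant is an amine oxide. N3 carries the formal plus charge and two methyl groups, and it is bonded to O4, which carries the formal minus charge, and to the methylene carbon C8. C8 is joined to C5, and C5 bears H5, another hydrogen and a pentafluoroethyl group. The reacting atoms form one chain in this molecule: O4, N3, C8, C5, H5. What do you get? Two neutral molecules. One is dimethylhydroxylamine, in which O4 bears the former H5. The other is an alkene: C5-C8 rises to a double bond, with C8 as the methylene end and C5 holding one hydrogen and the pentafluoroethyl group.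

Nothing was optimised in a solvent model: the gas-phase geometries are kept, and the energy in such a model is computed on them as they are; all barriers rest on electronic energies from B3LYP-D3(BJ)/def2-SVP; the zero of every barrier is the reactant at its lowest located minimum. In the gas phase this step's barrier is 13.2 kcal/mol; in a conductor-like polarizable continuum model of acetonitrile it is 17.6 kcal/mol; that makes a shift of +4.4 kcal/mol. Across the 73 steps counted in this class, this change of medium moves the barrier by +4.5 kcal/mol in the median; +2.5 kcal/mol to +5.5 kcal/mol covers eight of ten steps; this step is one of the counted; it lies within that span. For a further step that belongs to this class, the barrier in the conductor-like model of acetonitrile is estimated as the one in the gas phase plus 4.5 kcal/mol; the margin that goes with the estimate is 2.0 kcal/mol (so far does the span reach from its median); no error of a continuum model is in that margin, only the spread of the shift. With this step's own numbers the rule reads 13.2 kcal/mol plus 4.5 kcal/mol, or 17.7 kcal/mol, while the conductor-like model of acetonitrile gives 17.6 kcal/mol, and that leaves 0.1 kcal/mol, inside the margin; the barrier in the gas phase, left as it is, lies 4.4 kcal/mol from the value computed in the conductor-like model of acetonitrile.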